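Let us start with what stands on the board. The reactant is `C=CN(C)NN`, and with labels it reads `C=[CH:6][N:9](C)[NH:3]N`. C6 is the inner carbon of a vinyl group and carries H6. C6 is bonded to N9, which bears a methyl group. N9 is bonded to N3, which carries H3 and an amino group. So H6, C6, N9, N3 and H3 make a chain of five atoms, and at the transition state the reacting atoms form a ring of five.

What must happen is plain from the drawing. C6-H6 breaks, N3-H3 breaks, and H3-H6 forms, which sets free a hydrogen molecule. What stays is `C=[C-:6]/[N+:9](C)=[N:3]\N`, drawn with a negative formal charge on C6, a positive one on N9, and a double bond from N9 to N3.

Before we look at any number, we retell what a forecaster made of these structures alone. The forecaster reasoned that a charge-separated product without a surrounding medium should lie high above the neutral reactant. A transition state on such a climb would then look like the product, so the forecaster expected it to come late. The forecaster argued that C6 keeps its electron pair, so that H6 should leave as a proton. It reasoned that the pair on nitrogen becomes the new pi bond, so that H3 should leave with hydride character. The forecaster pictured H3 reaching over to H6, and it expected the new bond between the hydrogens to change before the strong bond from C6 to H6 gives way. The forecaster thought that no hidden intermediate would follow, so that the path should run in one stage. As to the height, the forecaster expected a very costly step, since nothing assists the loss of hydrogen and charge separation would have to be paid for.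

Now we walk the path, and two conventions come first. For the energies, the level is B3LYP-D3(BJ)/def2-SVP in the gas phase and the energies are given in electronic energy, unless something else is named; a barrier is counted from the minimum at the reactant end of the path. For the bonds, by bond order is meant the Wiberg bond order in the IAO basis, by charge the IAO charge.

We begin near the reactant end and look at where the two hydrogens stand between their old partners: at 8% of the stretch of the path in which the bonds change the electronic energy at B3LYP-D3(BJ)/def2-SVP in the gas phase is 38.9 kcal/mol above the minimum at the reactant end of the path, with H3-H6 at 1.45 Å (bond order 0.08), C6-H6 at 1.21 Å (0.84), N3-H3 at 1.30 Å (0.78).

Where is the top of the path? In the calculation, the transition state lies at 42% of the stretch of the path in which the bonds change. The climb to that point is a barrier in electronic energy above the minimum at the reactant end of the path at B3LYP-D3(BJ)/def2-SVP in the gas phase that comes to 70.4 kcal/mol. A single-point energy on the same geometry yields a barrier in electronic energy above the minimum at the reactant end of the path at ωB97M-V/def2-TZVP//B3LYP-D3(BJ)/def2-SVP in the gas phase that comes to 77.7 kcal/mol. On the height, then, the blind forecast of 74.0 kcal/mol for the barrier in electronic energy above the minimum at the reactant end of the path at B3LYP-D3(BJ)/def2-SVP in the gas phase lies 3.6 kcal/mol over the calculated value.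

How do the two bonds of H6 compare at the top? The computed bond orders say that at the transition state, C6-H6 and H3-H6 are about equally far along. As to the sequence, the blind forecast that H3-H6 would change before C6-H6 along the path stays open: the calculation does not settle it. The forecast that the transition state would be late holds: judged by how far the bond changes have come, the transition state is late.

Beyond the top we look at the hydrogen pair again, and at its distances to C6 and N3: at 78% of the stretch of the path in which the bonds change the electronic energy at B3LYP-D3(BJ)/def2-SVP in the gas phase is 63.5 kcal/mol above the minimum at the reactant end of the path, with H3-H6 at 0.80 Å (bond order 0.87), C6-H6 at 1.94 Å (0.12), N3-H3 at 2.13 Å (0.07).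

What remains is the shape of the whole path, and here the blind forecast that the path would run in one stage holds: the path has a single stage.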